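Which bonds change when nitrous oxide meets this alkene, and what sits at each reacting atom? Start with the drawing, where the groups on and next to the reacting atoms can be read straight off: `[N-:1]=[N+:7]=[O:5].N#CCOC(=O)[CH:6]=[CH2:9]>>N#CCOC(=O)[C@@H:6]1[N:1]=[N:7][O:5][CH2:9]1`. As drawn, from left to right, this step is a 1,3-dipolar cycloaddition of nitrous oxide to an alkene.

Take the two molecules in turn. Nitrous oxide is a chain of three atoms with no substituent on it. N1 stands at one end and carries the formal negative charge. N7 stands in the middle and carries the formal positive charge. O5 stands at the other end, joined to N7 by a double bond, and a double bond joins N1 to N7 as well.

The alkene has its double bond between C6 and C9. C9 is a bare methylene end with two hydrogens. C6 carries one hydrogen and the carbonyl carbon of an ester group. The single-bonded oxygen of that ester leads on to a methylene carbon, and this carbon bears a cyano group. The ester and cyano atoms carry no labels, and their bonds stay as drawn.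

Now pair the ends of the two molecules. O5-C9 forms at the methylene end of the alkene, and N1-C6 forms at the carbon with the ester group. Within the old molecules, O5-N7 drops to a single bond and C9-C6 drops to a single bond. The double bond between N1 and N7 is drawn on both sides of the arrow.

What is new in the product is a five-membered ring of C6, N1, N7, O5 and C9, and it is drawn free of formal charges. C6 now bears the ester group, a hydrogen, N1 and C9, with one definite configuration drawn. C9 is a methylene group bound to O5.

In this class two molecules meet at the saddle point; level, geometries and harmonic frequencies: B3LYP-D3(BJ)/def2-SVP, gas phase; both barriers count from the separated molecules. Vibrations keep half a quantum each even at absolute zero: the zero-point energy; its change on the way to the saddle point goes into the barrier. This reaction's barrier: 23.3 kcal/mol in electronic energy, 24.4 kcal/mol with zero-point energy; the correction is +1.1 kcal/mol. In the 76 reactions counted for this class the median correction is +0.8 kcal/mol, four in five from +0.5 kcal/mol to +1.1 kcal/mol. A margin of 0.3 kcal/mol around the electronic barrier plus 0.8 kcal/mol took in at least four in five of these reactions: keep it for a further reaction. Here: 23.3 kcal/mol plus 0.8 kcal/mol makes 24.1 kcal/mol, against 24.4 kcal/mol computed: 0.3 kcal/mol apart, inside the margin.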